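An acyl group, an aryl ring and two ring hydrogens sit beside the bond between the aromatic rings in both `c1(ccccc1)-n1n[c:4](-[c:2]2ccc(OCc3ccccc3)cc2)[c:5](-[c:3]2[n:8](C(=[O:6])C)nc(-c3ccccc3)[cH:1]2)[cH:7]1`, molecule A, and `c1cccc[c:10]1-[c:13]1ccc[cH:19][c:18]1-[c:11]1[c:14](ccc[cH:16]1)[CH:17]=O`, molecule B. In each the step is the passage of two linked aromatic rings through one plane. The two drawings share one pattern of neighbours: on one ring the acyl-bearing atom and a hydrogen-bearing carbon flank the link, and on the other ring an aryl-bearing carbon and a hydrogen-bearing carbon do the same. Each of these groups hangs from its ring by a single bond, about which it can turn. The source of both energies and geometries is a neural network potential, OrbMol v2. The drawings part at the rings themselves: molecule A joins two pyrazole rings, each with a pair of adjacent nitrogens, whereas molecule B joins two benzene rings. The acyl group of molecule A is an acetyl on ring nitrogen N8, with O6 as its carbonyl oxygen, and that of molecule B is a formyl on ring carbon C14. The molecules differ in more than the groups beside the axis. Away from the link, molecule A also carries a phenyl ring on each pyrazole, one on a nitrogen and one on a carbon, and the benzene ring that holds C2 carries a benzyloxy group at the carbon opposite C2.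

The pyrazole pair comes first. Next to the axis of molecule A, N8 bears an acyl carbon, C1 bears a hydrogen, C4 bears an aryl ring and C7 bears a hydrogen. In the flat form of molecule A N8 lines up with C7, and C1 with C4. The twist about C3-C5 of molecule A moves from about 45° through 2° in the transition structure to about 35°. C4-C2 of molecule A turns as well on the way. In the drawing, H7 is the hydrogen on C7. At the saddle point, where N8 of molecule A meets C7, O6···H7 is down to 2.04 Å. The scale is gas-phase electronic energy, from the starting minimum. The passage involves a climb of 2.6 kcal/mol to the saddle point for molecule A. Each barrier comes from one starting conformer only. The end of molecule A lies at 0.6 kcal/mol against the start, which counts as level. The potential aims to copy ωB97M-V/def2-TZVPD.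

The benzene pair has a formyl carbon, C17, with H17 as its hydrogen, and H19 sits on C19. The atom C10 belongs to an unsubstituted phenyl ring. Around C11-C18 of molecule B, C13 bears an aryl ring, C19 bears a hydrogen, C14 bears an acyl carbon and C16 bears a hydrogen. Going through the plane brings C14 of molecule B past C19 and C16 past C13. In the form it leaves the twist about C11-C18 of molecule B is about 65°, at the saddle point 7°, in the form it reaches about 60°. Where C14 of molecule B passes C19, the nearest approach is H17···H19 at 1.96 Å. C17-C14 of molecule B turns as well on the way. A turn about C13-C10 of molecule B comes with the motion. This passage requires a barrier of 17.6 kcal/mol for molecule B. Each molecule has one computed saddle point here, and more may exist. The end minus the start of molecule B is 0.0 kcal/mol, too little to call one the lower. The barrier of molecule B is 15.0 kcal/mol higher than that of molecule A.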